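Which bonds have to be made and broken in `C[C:1](C)=[O+:4][O-:9].FC(F)(F)c1cccc(C[OH:3])c1>>C[C:1](C)([O:4][OH:9])[O:3]Cc1cccc(C(F)(F)F)c1`? C1-O3 forms, O9-H3 forms and O3-H3 breaks, all in the same step. That makes two new bonds and one lost bond, and they involve four atoms: C1, O3, O9 and H3.

The step drawn here, read from left to right, is a gas-phase addition of the O-H bond of a single water or alcohol molecule across a carbonyl oxide.

Which partner brings which atoms? The carbonyl oxide `C[C:1](C)=[O+:4][O-:9]` brings C1, O4 and O9. The alcohol `[OH:3]Cc1cccc(C(F)(F)F)c1` brings O3 and H3.

What stands on C1 and its two oxygens? C1 bears two methyl groups and is drawn with a double bond to O4. It carries no hydrogen. O4 has a formal positive charge and is bonded to both C1 and O9. O9 has a formal negative charge, and O4 is its one neighbour.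

What stands on O3? O3 bears H3 and a methylene group. That methylene carbon is the one atom between O3 and the benzene ring. The ring also carries a trifluoromethyl group, meta to the methylene group.

Where does each reacting atom end up? The product is `C[C:1](C)([O:4][OH:9])[O:3]Cc1cccc(C(F)(F)F)c1`, one molecule made from two. C1 is now bonded to four neighbours: its two methyl carbons, O3 and O4. C1-O4 drops to a single bond. O3 has lost H3 and now links C1 to the methylene group, as an ether oxygen. The former H3 sits on O9, and O4 and O9 remain bonded to each other, so C1 carries a hydroperoxy group.

What becomes of the formal charges? The two charges drawn on O4 and O9 are gone in the product, which is drawn with none.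

What stays as it was? The two methyl groups remain on C1. The methylene group remains on O3, and the benzene ring keeps its trifluoromethyl group.

How far a bond has come means the share that it has made of its change in Wiberg bond order between the path's two ends; energies are electronic, at B3LYP-D3(BJ)/def2-SVP, in the gas phase, counted from the complex of the two partners. 13.1 kcal/mol is the barrier, -20.7 kcal/mol the reaction energy. At the saddle point C1-O3 measures 2.10 Å (bond order 0.29), O9-H3 measures 1.33 Å (bond order 0.37) and O3-H3 measures 1.14 Å (bond order 0.52). At the saddle point the three forming and breaking bonds have come 31% of their way on the mean; its class, 79 steps computed alike, has a median of 27%, with eight of ten from 20% to 32%: this step lies at the upper edge of that span, within a point of its end. Up to a reaction energy of -31.0 kcal/mol, their median, these steps make up the more downhill half, with saddle points at a median of 23%; the other half at 29%: in this class the bonds have come less far at the saddle points of the more downhill steps; this step is of the less downhill half. Taken class by class, 167 classes computed alike: the classes' saddle points lie at a median of 26% in the third with the most downhill median reaction energies (-107.9 kcal/mol to -35.0 kcal/mol), 39% in the middle third, 51% in the third at the uphill end (-7.8 kcal/mol to +38.4 kcal/mol); this step's class, at -31.0 kcal/mol, belongs to the middle third; for related steps textbooks know this direction, the more downhill the earlier the saddle point, as the Hammond postulate. On a next step of this step's class allow for 7 points to either side of the class's median: eight of ten or more of its steps lie within that; less far the more downhill that next step is.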